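Read this reaction as drawn, and watch which groups sit on the reacting atoms and next to them: `C[B:2](C)[C@H:6]1[CH:1]=[CH:4][CH:8]=[C:9]1Br>>C[B:2](C)[C@@:9]1(Br)[CH:6]=[CH:1][CH:4]=[CH:8]1`. As drawn, from left to right, this step is a [1,5]-sigmatropic shift of a boryl group around a cyclopentadiene ring.

What do you see on the left? You see a carbon ring of five atoms, C6, C1, C4, C8 and C9, with two double bonds in it. Where are they? C4-C1 is one, C9-C8 is the other, and the single bond C8-C4 joins them. C6 is the one ring atom with four single bonds: it bears a hydrogen and the boron atom B2. What else does B2 carry? It carries two methyl groups, which gives it three bonds to carbon, and you can call the whole unit a dimethylboryl group. Now look next door. C9 is the ring neighbour of C6, and it bears the bromine. C1, C4 and C8 each bear one hydrogen. No atom on either side has a formal charge.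

Which bonds must change? B2-C6 breaks and B2-C9 forms. Boron keeps its two methyl groups and again has three bonds to carbon. Four ring bonds change their order in the same step: C6-C1 rises to a double bond, C8-C4 rises to a double bond, C9-C8 drops to a single bond, and C4-C1 drops to a single bond. The hydrogen on C6 and the bromine on C9 keep their places.

And what is new on the right? C9 is now the ring atom with four single bonds, and it bears both the bromine and the dimethylboryl group, while C6 bears its hydrogen and is part of a double bond.

In this class one molecule passes through the saddle point; level, geometries and harmonic frequencies: B3LYP-D3(BJ)/def2-SVP; an ideal gas, 298.15 K, 1 atm; barriers count from the reactant at its lowest located minimum. A Gibbs free energy of activation adds to the electronic barrier the changes in zero-point energy, thermal enthalpy and, times minus the temperature, entropy. 9.7 kcal/mol in electronic energy, 10.7 kcal/mol in free energy: a correction of +1.0 kcal/mol. One molecule keeps its translation and nearly all its rotation: the entropy term alone comes to +1.6 kcal/mol. In the 46 reactions counted for this class the median correction is +0.8 kcal/mol, four in five from +0.3 kcal/mol to +1.2 kcal/mol; here it lies inside that range. For a further reaction of the class: its electronic barrier plus 0.8 kcal/mol, margin 0.5 kcal/mol: enough in at least four of five counted reactions. 9.7 kcal/mol plus 0.8 kcal/mol makes 10.5 kcal/mol; computed: 10.7 kcal/mol; the gap, 0.2 kcal/mol, lies inside the margin.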